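`C/[CH:5]=[CH:2]/[CH:3]=[CH:9]/C#N.N#C[CH:6]=[CH2:8]`

Look at the ring of atoms in which the bonds change. At the saddle point the reacting atoms C5, C2, C3, C9, C8 and C6 form a ring of six atoms, and its shape is endo. Where do these atoms come from? Four of them belong to the diene `C/[CH:5]=[CH:2]/[CH:3]=[CH:9]/C#N`, which carries a methyl group on C5 and a cyano group on C9. The other two belong to the alkene `[CH2:8]=[CH:6]C#N`, with its cyano group on C6 and a methylene end at C8. The whole step, with labels, is `C/[CH:5]=[CH:2]/[CH:3]=[CH:9]/C#N.N#C[CH:6]=[CH2:8]>>C[C@H:5]1[CH:2]=[CH:3][C@@H:9](C#N)[CH2:8][C@H:6]1C#N`.

Which bonds must change? You can read that off the drawn structures. C5-C6 forms and C9-C8 forms. C5-C2 drops to a single bond, C3-C9 drops to a single bond, and C6-C8 drops to a single bond. C2-C3 rises to a double bond. What comes out is `C[C@H]1C=C[C@@H](C#N)C[C@H]1C#N`, a cyclohexene bearing the methyl group and both cyano groups.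

Now you need an energy, and an energy always belongs to some level. Here is the convention: the level is B3LYP-D3(BJ)/def2-SVP in the gas phase and the energies are given in electronic energy, unless something else is named; a barrier is counted from the separated molecules. The saddle point and the minima on both sides were optimised there; every other level is a single point on those structures.

So what is open? How far does the barrier differ when you keep the structures and change the level? And in which direction?

Take the shifts before the barriers themselves. For the neighbouring hybrid with the same basis set, set against B3LYP-D3(BJ)/def2-SVP, PBE0-D3(BJ)/def2-SVP//B3LYP-D3(BJ)/def2-SVP lowers the barrier, counted from the separated molecules, by 2.0 kcal/mol, both in electronic energy in the gas phase. What about the remaining level? There, set against B3LYP-D3(BJ)/def2-SVP, ωB97M-V/def2-TZVP//B3LYP-D3(BJ)/def2-SVP raises the barrier, counted from the separated molecules, by 5.5 kcal/mol, both in electronic energy in the gas phase.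

How high, then, is the barrier at each of the three levels? In the same order of levels, keeping the structures of the saddle point and of the minima on both sides as B3LYP-D3(BJ)/def2-SVP gave them, the barrier in electronic energy above the separated molecules in the gas phase is 14.1 kcal/mol at B3LYP-D3(BJ)/def2-SVP, 12.1 kcal/mol at PBE0-D3(BJ)/def2-SVP and 19.7 kcal/mol at ωB97M-V/def2-TZVP.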